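`C#C[C:4](=C)[C:9](=[C:3]=C)[OH:8]`

A hydroxyl group sits on C9 of `C#C[C:4](=C)[C:9]([OH:8])=[C:3]=C`; C9 also carries C4, which bears a methylene group and an ethynyl group, and C9 is doubly bonded to C3, the middle carbon of an allene unit that ends in a second methylene group. The step, an isomerisation of this one molecule, is drawn as `C#C[C:4](=C)[C:9](=[C:3]=C)[OH:8]>>[H]/[O+:8]=[C-:9]\[C:3](=C)[C:4](=C)C#C`. A carbon-carbon bond forms, a carbon-carbon bond breaks, a carbon-oxygen single bond becomes a double bond and a carbon-carbon double bond becomes a single bond: this step and the other members of its class, steps that start from one molecule, taken from a public data set and computed anew, share this pattern of bonds. The class takes in which changing bonds share an atom and leaves out all else in a structure; in size the members go up to 10 non-hydrogen atoms. In this case the atom that moves is C4, and it passes between two neighbouring carbons. The bond C9-C4 breaks and the new bond C4-C3 forms. C9-O8 rises to a double bond, and C9-C3 drops to a single bond. At the saddle point C3, C4 and C9 form a three-membered ring, and O8 lies outside it. In the product `[H]/[O+:8]=[C-:9]\[C:3](=C)[C:4](=C)C#C`, C9 has two neighbours, O8 and C3, and bears a formal negative charge. O8 bears its hydrogen and a formal positive charge. C3 now bears C9, C4 and its methylene group, and the new bond joins two carbons that each carry a methylene group. Counted from the minimum at the reactant end of the path: electronic energies, gas phase, geometries from B3LYP-D3(BJ)/def2-SVP throughout. At M06-2X/def2-TZVP this step's barrier is 64.5 kcal/mol, at ωB97M-V/def2-TZVP 64.6 kcal/mol: a move by +0.1 kcal/mol. For that change the class's median is -1.0 kcal/mol over 73 steps computed alike; eight of ten lie between -1.7 kcal/mol and 0.0 kcal/mol; this step lies over the upper end of that span. Take the barrier at M06-2X/def2-TZVP of a next step computed alike and add the median of its class; the barrier at ωB97M-V/def2-TZVP should lie within 1.0 kcal/mol of that: of the steps counted, eight of ten or more bear that out. Two distances for this step: 0.1 kcal/mol between its barriers at M06-2X/def2-TZVP and at ωB97M-V/def2-TZVP as they stand, 1.1 kcal/mol once the median is added (63.5 kcal/mol): the latter is outside the allowance; on this step the median added makes the miss larger, not smaller. This step is itself among the 73 steps counted.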